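`C[C:2]([CH3:5])=[CH:9][CH-:7][N+:1]#[C:8]c1ccc(C#N)cc1>>C[C:2](=[CH2:5])/[CH:9]=[CH:7]\[N:1]=[CH:8]\c1ccc(C#N)cc1`

`C[C:2]([CH3:5])=[CH:9][CH-:7][N+:1]#[C:8]C#N>>C[C:2](=[CH2:5])/[CH:9]=[CH:7]\[N:1]=[CH:8]\C#N`

Taken from left to right as drawn, each of the two reactions is a [1,6] shift of hydrogen from a methyl group, cis to the dipole on the far carbon of the vinyl group, to the nitrile carbon of a C-vinyl nitrile ylide, giving a 2-azatriene.

One change between the two: the group on C8 is a 4-cyanophenyl ring in the 4-cyanophenyl member and a bare cyano group in the cyano member. The atom labels are the same in both, so one account does for the pair.

Left-hand side: the nitrile ylide, with the positive formal charge on N1 and the negative one on C7. N1 carries a triple bond to the nitrile carbon, C7 is joined to C9, and C9 is doubly bonded to C2. C2 carries C5, a methyl carbon holding H5.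

Right-hand side: a neutral open chain, the azatriene. H5-C8 forms and H5-C5 breaks. C5-C2 rises to a double bond, C9-C7 rises to a double bond, and C2-C9 drops to a single bond. The triple bond at N1 is a double bond here, and both formal charges are gone.

The changed group is bonded straight to C8 on both sides, so it stands on an atom whose bonds change: the one that takes H5. In the cyano member that bond runs to the cyano carbon. In the 4-cyanophenyl member it runs to a ring carbon, and the ring's own cyano group sits para to it, further off. C5, C2, C9 and C7 lie further off along the chain.

The same structures, those optimised at B3LYP-D3(BJ)/def2-SVP, are used at both levels; which member has the lower, that is the more negative, reaction energy is said only for differences above 1.0 kcal/mol; the four reaction energies are electronic energies, computed for the gas phase; either member's reaction energy is a difference between the reactant and the product, each at its lowest located minimum: right-hand side less left-hand side.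

The reaction energies at M06-2X/def2-TZVP are -26.9 kcal/mol (the 4-cyanophenyl member) and -24.0 kcal/mol (the cyano member); the difference comes to 2.9 kcal/mol, and the lower value belongs to the 4-cyanophenyl member.

The 4-cyanophenyl member has a reaction energy of -28.0 kcal/mol at ωB97M-V/def2-TZVP, the cyano member one of -24.8 kcal/mol; the 4-cyanophenyl member's reaction energy is the lower of the two, by 3.2 kcal/mol.

The difference, the cyano member's reaction energy less the 4-cyanophenyl member's, is what a formal exchange would cost or give: the cyano member's reaction forwards together with the 4-cyanophenyl member's backwards.

The shifts from M06-2X/def2-TZVP to ωB97M-V/def2-TZVP are -1.1 kcal/mol (the 4-cyanophenyl member) and -0.8 kcal/mol (the cyano member); with its sign, the difference is +2.9 kcal/mol before and +3.2 kcal/mol after the change, 0.3 kcal/mol apart.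

From 113 reactions of this class 123 pairs were formed and counted: 0.4 kcal/mol is the median size of a difference's change, 1.0 kcal/mol that of a reaction energy's shift; in eight pairs out of ten the change is 0.6 kcal/mol or less; of 85 pairs with a lower member at M06-2X/def2-TZVP, that member is still the lower at ωB97M-V/def2-TZVP in 70, the other one in none, and the call is too close in 15; this pair is one of the pairs counted for the class.

If a pair is a new one of this class, the difference at M06-2X/def2-TZVP is kept as the estimate at ωB97M-V/def2-TZVP, with 0.6 kcal/mol either way covering eight cases out of ten; in 70 of the 85 ranked pairs the lower member stays the same; one reaction energy alone shifts by 1.0 kcal/mol in the median, at least double the 0.4 kcal/mol of a difference; what is measured is the change of level, not the error of either level.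

This pair's own difference changes by 0.3 kcal/mol between the two settings, within the rule's 0.6 kcal/mol; the ranking is the same both times: the 4-cyanophenyl member lies lower at M06-2X/def2-TZVP and at ωB97M-V/def2-TZVP.

How often such an estimate holds was counted on some computed cases of the class; for further cases it may hold less often.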